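Drawn flat, the amino member is `C/[N:7]=[C:9](C)\[C:6](N)=[C:4](/C)N` and the hydroxy member is `C/[N:7]=[C:9](C)\[C:6](O)=[C:4](/C)N`. Each is a chain of four reacting atoms, N7, C9, C6 and C4. N7 carries a methyl group, C9 carries a methyl group, and C4 carries a methyl group and an amino group. The two ends of the chain are N7 and C4, and in the product they are joined, so a ring of four atoms results: `C[C:9]1=[C:6](N)[C@:4](C)(N)[N:7]1C` for the amino member and `C[C:9]1=[C:6](O)[C:4](C)(N)[N:7]1C` for the hydroxy member. The C4-N7 bond forms. C6-C4 drops to a single bond, C6-C9 rises to a double bond, and C9-N7 drops to a single bond.

The one thing that is changed is the group on C6, amino in one case and hydroxy in the other. C6 gets no new partner itself. It is the direct neighbour of C4, one of the two atoms that take on the new bond.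

The forecaster reasoned that C6 would pick up some positive character at the transition state. It reasoned that a lone-pair group on C6 should feed that deficit, and that the amino nitrogen should give up its lone pair more willingly than the hydroxy oxygen. The forecaster thought the amino group would therefore help the transition state more than the reactant. The amino member was expected to close more easily.

Before any energy, a word on conventions: unless something else is named, an energy here is an electronic energy at B3LYP-D3/TZVP in the gas phase, and a barrier is counted from the reactant as the data set optimised it on its own. The energies are the RGD1 data set's own, at B3LYP-D3/TZVP; the set assigned each saddle point to its reaction with a trained classifier and reports no path followed from any of them at a DFT level; bond orders and charges are ours, at B3LYP-D3(BJ)/def2-SVP on the data set's geometries.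

On the two barriers the calculation gives a plain answer: the barrier in electronic energy at B3LYP-D3/TZVP in the gas phase (above the reactant as the data set optimised it on its own) of the hydroxy member and that of the amino member lie 0.8 kcal/mol apart, which counts as about the same. On the two barriers one by one: the blind forecast that the amino member would have the lower barrier does not hold: the barrier in electronic energy at B3LYP-D3/TZVP in the gas phase (above the reactant as the data set optimised it on its own) for the amino member, 44.2 kcal/mol, and that for the hydroxy member, 45.0 kcal/mol, are about the same.

Next comes the look of the two transition states, and for that one definition is needed: by bond order is meant the Wiberg bond order in the IAO basis, by charge the IAO charge, at B3LYP-D3(BJ)/def2-SVP on the data set's geometries. The new bond and its two atoms are the natural things to ask about, and the calculation finds that the two members are about the same in the C4-N7 distance, the charge on C4 and the charge on N7, all at the transition state. On where the saddle point sits between the two sides, the transition state is early in both members.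

What remains is the energy of the four-membered ring against the open chain. For ring closure the calculation gives a reaction energy of 17.7 kcal/mol in electronic energy at B3LYP-D3/TZVP in the gas phase (between the molecules of the two sides, each as the data set optimised it on its own) for the amino member. It gives a reaction energy of 19.5 kcal/mol in electronic energy at B3LYP-D3/TZVP in the gas phase (between the molecules of the two sides, each as the data set optimised it on its own) for the hydroxy member. Set side by side, the reaction energy in electronic energy at B3LYP-D3/TZVP in the gas phase (between the molecules of the two sides, each as the data set optimised it on its own) for the amino member, 17.7 kcal/mol, is lower than that for the hydroxy member, 19.5 kcal/mol.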